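Bonds to make and break in `CC(C)[CH2:1][C:8](=[O:2])[N-:4][N+:7](C)(C)C>>CC(C)[CH2:1][N:4]=[C:8]=[O:2].C[N:7](C)C`: C1-N4 forms, C1-C8 breaks, N4-N7 breaks. The step drawn here, read from left to right, is a Curtius-type rearrangement of an N-acyl aminimide, the carbon group passing from the acyl carbon to nitrogen as the tertiary amine leaves. The reactant, `CC(C)[CH2:1][C:8](=[O:2])[N-:4][N+:7](C)(C)C`, is one neutral molecule with two formal charges on neighbouring atoms: minus on N4, plus on N7. N4 has two bonds in the drawing, one to the acyl carbon C8 and one to N7. N7 holds three methyl groups and N4, four bonds in all. C8 has three partners: O2 through a double bond, N4, and the methylene carbon C1. C1 carries an isopropyl group. The right-hand side has two neutral molecules. The first, `CC(C)[CH2:1][N:4]=[C:8]=[O:2]`, is isobutyl isocyanate, where N4 carries C1 and has no formal charge. C8-N4 rises to a double bond. C8 ends with double bonds to N4 and O2 and no carbon neighbour. The second, `C[N:7](C)C`, is trimethylamine: N7 with its three methyl groups and no formal charge. A barrier is counted from the reactant at its lowest located minimum; every barrier here is an electronic energy at B3LYP-D3(BJ)/def2-SVP; every structure stays as optimised in the gas phase; a solvent model changes the energy alone. This step's barrier stands at 32.5 kcal/mol in the gas phase and at 38.2 kcal/mol in a conductor-like polarizable continuum model of acetonitrile, a shift of +5.7 kcal/mol with the change of medium. With 33 steps of this class counted, the median shift of the barrier is +5.1 kcal/mol; eight of ten lie between +4.3 kcal/mol and +6.0 kcal/mol; this step belongs to those counted and lies within that span. Should a further step of the class come up, add 5.1 kcal/mol to the value in the gas phase, and the result estimates that step's barrier in the conductor-like model of acetonitrile; the margin on that is 0.9 kcal/mol, the farthest that the span runs from its median; what the margin covers is the shift's spread among the counted steps, not a model's error. Worked through for this step, 32.5 kcal/mol plus 5.1 kcal/mol equals 37.6 kcal/mol, while the conductor-like model of acetonitrile gives 38.2 kcal/mol, so that 0.6 kcal/mol lies between the two, inside the margin; without the 5.1 kcal/mol of the rule the gap is 5.7 kcal/mol.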